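The bonds to be made and broken are named by the labels of `C[C:3](=[O:6])[C@@H:5](CC#N)[SiH3:8]>>C/[C:3]([O:6][SiH3:8])=[CH:5]\CC#N`: Si8-O6 forms and Si8-C5 breaks. As drawn, from left to right, this step is a 1,3-shift of a silyl group from carbon to oxygen. The reactant is a ketone, with carbonyl carbon C3 carrying a methyl group, a double bond to O6 and a single bond to C5. C5 is a stereocentre: it bears one hydrogen, the silyl group through Si8, and a cyanomethyl chain that ends in the cyano group. The product is a silyl enol ether, in which Si8, with its three hydrogens, is bonded to O6. C3-O6 drops to a single bond, and C5-C3 rises to a double bond. C3 carries the methyl group, O6 and the double bond to C5, while C5 carries one hydrogen and the cyanomethyl chain and is a stereocentre no longer. A reaction energy is the difference between the reactant and the product, each at its lowest located minimum; the comparison is of electronic energies in the gas phase; one set of geometries, optimised at B3LYP-D3(BJ)/def2-SVP, serves both levels. The reaction energy of this step is -6.0 kcal/mol at B3LYP-D3(BJ)/def2-SVP, -8.0 kcal/mol at ωB97M-V/def2-TZVP; the shift is -2.0 kcal/mol. For this class (203 counted steps), the shift has a median of -1.8 kcal/mol, eight of ten from -2.6 kcal/mol to -0.4 kcal/mol; this step, one of those counted, lies inside that span. As to a further step of the class, the reaction energy at ωB97M-V/def2-TZVP is estimated as the one at B3LYP-D3(BJ)/def2-SVP less 1.8 kcal/mol; the margin is 1.4 kcal/mol (how far the span above reaches from its median); the margin tells how well the one level can stand in for the other in this class, not how accurate either is. Applied to this step, the rule turns -6.0 kcal/mol into -7.8 kcal/mol (less 1.8 kcal/mol); at ωB97M-V/def2-TZVP the calculation gives -8.0 kcal/mol; the difference, 0.2 kcal/mol, is inside the margin.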